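Good morning, everyone; here is today's reaction on the board: `[CH2:6]=[NH+:4][CH2-:7].Fc1c(F)c(F)c([C:2]#[CH:3])c(F)c1F>>Fc1c(F)c(F)c([C:2]2=[CH:3][CH2:6][NH:4][CH2:7]2)c(F)c1F`.

Start with what sits at the reacting atoms. Take the left-hand partner, `[CH2:6]=[NH+:4][CH2-:7]`. What do you see along its chain of three atoms? Each carbon end, C6 and C7, is a bare methylene end: two hydrogens and no other group. The nitrogen between them, N4, carries one hydrogen and the formal positive charge, while C7 carries the formal negative charge. As drawn, C6-N4 is a double bond and N4-C7 a single bond.

Now the right-hand partner, the alkyne `Fc1c(F)c(F)c([C:2]#[CH:3])c(F)c1F`. What stands on its triple bond, C3-C2? C3 bears one hydrogen. C2 bears a benzene ring, and each of the five remaining positions of that ring has a fluorine atom. You will notice that this places a fluorine on both ring carbons next to the point of attachment, and another on the ring carbon opposite it. The two alkyne carbons are therefore unlike: one has a hydrogen, the other the fluorinated ring.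

As drawn, from left to right, this step is a 1,3-dipolar cycloaddition of an azomethine ylide to an alkyne.

So what has to change? Take the labels one at a time and compare them with the product, `Fc1c(F)c(F)c([C:2]2=[CH:3][CH2:6][NH:4][CH2:7]2)c(F)c1F`. Two bonds form. C6-C3 forms, joining one methylene end of the left-hand partner to the hydrogen-bearing alkyne carbon. C7-C2 forms, joining the other methylene end to the carbon that bears the fluorinated ring. C6-N4 drops to a single bond. C3-C2, a triple bond in the alkyne, stands as a double bond in the product.

What do you get? A ring of five atoms, running C2, C3, C6, N4, C7 and back to C2. Every atom of both partners is in the product. The nitrogen keeps its hydrogen and now bears no formal charge, and C7 has lost its formal charge as well. C6 and C7 are methylene groups of the ring, C3 still has its hydrogen, and C2 still has the fluorinated ring.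

A bond's progress is the share made of its change in Wiberg bond order from end to end of the path; the energies, electronic, in the gas phase, at B3LYP-D3(BJ)/def2-SVP, count from the complex of the two partners.

1.3 kcal/mol up to the saddle point, -78.9 kcal/mol from end to end of the path.

The saddle point has C6-C3 at 2.46 Å (bond order 0.21) and C7-C2 at 2.68 Å (bond order 0.13).

The 131 steps of its class, computed alike, have a median of 20% for how far the two forming bonds have come at the saddle point, and eight of ten lie between 15% and 23%; here it is 14% on the mean: this step lies at the lower edge of that span, within a point of its end.

Cut in two at their median reaction energy, -67.7 kcal/mol, these steps part so: the more downhill half has its saddle points at a median of 19%, the other half at 22%: in this class the bonds have come less far at the saddle points of the more downhill steps; this step is of the more downhill half.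

Three classes, computed alike and ordered by their median reaction energies, each with that median and, behind it, the median of how far the bonds have come at its saddle points: this step's own class, 131 steps: -67.7 kcal/mol, 20%; 72 steps of the kind a 1,3-dipolar cycloaddition of a nitrile oxide to a carbonyl group: -27.9 kcal/mol, 30%; 181 steps of the kind a 1,3-silyl shift of an allylsilane: +4.2 kcal/mol, 51%.

In this step's class the bonds have come within 5 points of the class's median in eight of ten or more of the steps: so much to allow for on a next step of the class; less far the more downhill that next step is.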